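Begin at the reactant end of the path, before any bond has started to change: two separate molecules, each still exactly as drawn. One is `c1ccc([C:1]#[N+:7][CH2-:4])cc1`, and the other is `C1[CH:6]=[CH:8]1`. The far end of the path is `c1ccc([C:1]2=[N:7][CH2:4][C@@H:8]3C[C@H:6]23)cc1`. As drawn, from left to right, this step is a 1,3-dipolar cycloaddition of a nitrile ylide to an alkene.

Take the nitrile ylide. Its reacting chain runs C1, N7, C4. A phenyl ring is bonded to C1, and C1 is joined to N7 by a triple bond as drawn. N7 carries a formal positive charge and has no group of its own: its neighbours are C1 and C4. C4 is a methylene end, with two hydrogens and a formal negative charge.

Now the alkene, cyclopropene. This molecule is a three-membered ring. Its double bond lies between C6 and C8, and each of these two carbons bears one hydrogen. The third ring atom is an unlabelled methylene carbon, bonded to both C6 and C8. No other group stands on either alkene carbon, so the two are alike as drawn.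

Two bonds must form to reach the product. C1-C6 forms, joining the carbon that bears the phenyl ring to one alkene carbon. C4-C8 forms, joining the methylene end of the ylide to the other alkene carbon. C6-C8 drops to a single bond, and those two atoms stay joined. C4-N7 is drawn as a single bond on both sides of the arrow. Nothing is drawn as breaking outright.

The product contains a five-membered ring fused to a three-membered ring. The new ring runs C1, N7, C4, C8, C6 and back to C1. The three-membered ring of the alkene survives in it, with C6 and C8 as the atoms shared by both rings. C1 still bears the phenyl ring and is now joined to N7 by a double bond as drawn. C4 is a methylene group between N7 and C8, and the formal charges of the ylide are gone.

How far a bond has come means the share that it has made of its change in Wiberg bond order between the path's two ends; energies are electronic, at B3LYP-D3(BJ)/def2-SVP, in the gas phase, counted from the complex of the two partners. The step has a barrier of 2.9 kcal/mol and a reaction energy of -95.3 kcal/mol. The saddle point in numbers: C1-C6 2.51 Å (bond order 0.18) and C4-C8 2.62 Å (bond order 0.17). On the mean the two forming bonds have come 16% of their way at the saddle point; the 166 steps of its class computed alike show a median of 23%, eight of ten between 17% and 27%: this step lies at the lower edge of that span, within a point of its end. Halved at the median of their reaction energies, -61.9 kcal/mol, these steps show a median of 22% at the saddle points of the more downhill half and of 24% in the other half: in this class the bonds have come less far at the saddle points of the more downhill steps; this step is of the more downhill half. Taken class by class, 87 classes computed alike: the classes' saddle points lie at a median of 27% in the third with the most downhill median reaction energies (-107.9 kcal/mol to -31.5 kcal/mol), 39% in the middle third, 51% in the third at the uphill end (-9.5 kcal/mol to +39.7 kcal/mol); this step's class, at -61.9 kcal/mol, belongs to the first third; for related steps textbooks know this direction, the more downhill the earlier the saddle point, as the Hammond postulate. In this step's class the bonds have come within 6 points of the class's median in eight of ten or more of the steps: so much to allow for on a next step of the class; less far the more downhill that next step is. For steps of this kind the more reliable ωB97M-V/def2-TZVP puts the reaction energy about 8 kcal/mol lower than B3LYP-D3(BJ)/def2-SVP does, which would make it about -103 kcal/mol for this step. At ωB97M-V/def2-TZVP the median reaction energy for this step's class would be about -70 kcal/mol in place of -61.9 kcal/mol.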